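`COC(=O)[CH:6]=[N+:5]=[N-:1].CS(=O)(=O)[C:8]#[N:9]`

The ring of five atoms in which the bonds change consists of C6, N5, N1, N9 and C8, and it closes in this reaction: `COC(=O)[CH:6]=[N+:5]=[N-:1].CS(=O)(=O)[C:8]#[N:9]>>COC(=O)[C@H:6]1[N:5]=[N:1][N:9]=[C:8]1S(C)(=O)=O`. The step drawn here, read from left to right, is a 1,3-dipolar cycloaddition of a diazo compound to a cyano group. Two separate molecules stand on the left. The first is methyl diazoacetate, in which C6 is drawn doubly bonded to N5 and N5 doubly bonded to the terminal N1, with a formal positive charge on N5 and a formal negative charge on N1. C6 also bears one hydrogen and the methyl ester group. The second molecule is methanesulfonyl cyanide, in which the methylsulfonyl group is attached through its sulfur to the cyano carbon C8. C8-N9 is drawn there as a triple bond, with N9 as the terminal atom. One neutral molecule stands on the right, a triazole with no formal charges. Two bonds form: C6-C8 joins the diazo carbon to the cyano carbon, and N1-N9 joins the terminal nitrogen of the diazo group to the cyano nitrogen. C6-N5 drops to a single bond. C8-N9 is drawn as a double bond in the product. C6 is the one ring atom in the product that bears a hydrogen, and it is a stereocentre, drawn as a single configuration. Both reaction energies are taken between the separate, relaxed molecules of the two sides, the reactant side's energy being taken off the product side's; a single level serves throughout, B3LYP-D3(BJ)/def2-SVP in the gas phase, for geometries and harmonic frequencies too; in this class two molecules become one; 298.15 K, every species an ideal gas at 1 atm. A correction of +16.7 kcal/mol leads from this step's reaction energy of -14.3 kcal/mol in electronic energy to 2.4 kcal/mol in free energy. The entropy term alone comes to +14.4 kcal/mol: the product is one molecule where two moved and turned freely, and that motion is now vibration; zero-point energy and thermal enthalpy make up the other +2.3 kcal/mol of the correction. Taking every class together, over 22,021 computed steps in which two molecules become one, none larger than 28 non-hydrogen atoms, the corrections centre on a median of +18.1 kcal/mol, with four in five between +16.1 kcal/mol and +19.7 kcal/mol; so a step of no known class is estimated by its electronic reaction energy plus 18.1 kcal/mol, with 2.0 kcal/mol as the margin. The margin is too narrow for some kinds of joining, though, whose correction is only about 15 kcal/mol. In this class by itself 63 steps are counted: a median correction of +17.2 kcal/mol, with four in five from +15.9 kcal/mol to +17.8 kcal/mol; this step lies inside that range. The class's rule gives a further step's reaction energy in free energy as its electronic reaction energy plus 17.2 kcal/mol, give or take 1.3 kcal/mol (how far that range reaches from its median); what the margin covers is the correction's spread, not the error of a reaction energy. For this step the count of molecules alone leads to 3.8 kcal/mol, the calculation to 2.4 kcal/mol: a gap of 1.4 kcal/mol, inside the count's margin of 2.0 kcal/mol. By the class's median, -14.3 kcal/mol plus 17.2 kcal/mol, the estimate for this step is 2.9 kcal/mol: a gap of 0.5 kcal/mol to the computed 2.4 kcal/mol, inside the class's margin of 1.3 kcal/mol; on this step the class's rule is the closer of the two.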